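What sits on and next to the reacting atoms? You can read it off the drawing: `CC(=O)[c:2]1nc[cH:9][n:7][n:1]1.COC(=O)CC[C:8]#[CH:6]>>COC(=O)CC[c:8]1[cH:9]cn[c:2](C(C)=O)[cH:6]1.[N:7]#[N:1]`.

The step drawn here, read from left to right, is a Diels-Alder reaction of a triazine or pyridazine with an alkyne in which dinitrogen leaves in the same kinetic step. From the saddle point the path followed at this level leads down to the aromatic ring and dinitrogen and passes the bicyclic adduct's geometry without stopping at a minimum.

Take the ring partner, `CC(=O)[c:2]1nc[cH:9][n:7][n:1]1`, a six-membered ring of three nitrogens and three carbons. Walk along it and you meet C2, N1, N7 and C9 in that sequence, which places C2 and C9 opposite each other. C2 carries an acetyl group, and its ring neighbours are N1 and an unlabelled nitrogen. C9 carries a hydrogen, and its ring neighbours are N7 and an unlabelled carbon.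

What about the other partner? It is `[CH:6]#[C:8]CCC(=O)OC`, a terminal alkyne with C6 and C8 joined by the triple bond. C6 carries a hydrogen. C8 carries a two-carbon chain that ends in a methyl ester.

Which bonds change? Two new bonds link the partners: C2-C6 forms and C9-C8 forms. Two bonds of the ring partner break: C2-N1 breaks and N7-C9 breaks. N1 and N7 leave as dinitrogen, `N#N`.

And what is left behind? It is a pyridine, `COC(=O)CC[c:8]1[cH:9]cn[c:2](C(C)=O)[cH:6]1`, a new six-membered ring with one nitrogen. In it C2 bears the acetyl group and stands between the ring nitrogen and C6, C6 bears its hydrogen, C8 bears the ester chain, and C9 bears its hydrogen.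

Counted from the separated molecules: electronic energies, gas phase, geometries from B3LYP-D3(BJ)/def2-SVP throughout. -12.4 kcal/mol: by so much this step's barrier moves from B3LYP/def2-SVP, 29.1 kcal/mol, to B3LYP-D3(BJ)/def2-SVP, 16.7 kcal/mol. Computed alike, 296 steps of its class show a median move of -10.0 kcal/mol; the middle eight tenths reach from -11.9 kcal/mol to -8.5 kcal/mol: this step lies under the lower end of that span. Take the barrier at B3LYP/def2-SVP of a next step computed alike and add the median of its class; the barrier at B3LYP-D3(BJ)/def2-SVP should lie within 1.9 kcal/mol of that: eight of ten or more of the counted steps lay inside. If nothing is added, this step's barrier at B3LYP/def2-SVP is 12.4 kcal/mol off the one at B3LYP-D3(BJ)/def2-SVP; the sum with the median, 19.1 kcal/mol, is 2.4 kcal/mol off, outside the allowance. None of the 296 steps counted is this step.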